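`C/[N+:6]([CH2-:5])=[CH:2]/C#N.C[Se][CH:1]=[CH2:9]`

C2-C9 and C5-C1 are the two bonds to make in `C/[N+:6]([CH2-:5])=[CH:2]/C#N.C[Se][CH:1]=[CH2:9]>>C[Se][C@@H:1]1[CH2:5][N:6](C)[C@@H:2](C#N)[CH2:9]1`. C9-C1 drops to a single bond. Nothing leaves: every atom of both partners ends up in the one product.

Start with the partner `C/[N+:6]([CH2-:5])=[CH:2]/C#N`. C5 is a methylene carbon with a formal minus charge, and it is bonded to N6, which has a formal plus charge. N6 also carries a methyl group and a double bond to C2. C2 bears one hydrogen and the cyano group. So the chain C5, N6, C2 is a three-atom unit with a carbon at each end, and those two end carbons are the ones that take up new bonds.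

The other partner, `C[Se][CH:1]=[CH2:9]`, brings two carbons: C1 holds the methylseleno group and is double-bonded to C9, a terminal methylene. The labels say how the ends pair up: the methylene end C5 goes to the selenium-bearing C1, and the cyano-bearing C2 goes to the methylene end C9.

Close both and the result is `C[Se][C@@H:1]1[CH2:5][N:6](C)[C@@H:2](C#N)[CH2:9]1`, a saturated five-membered ring of four carbons and one nitrogen. Going round it: C1, C5, N6, C2, C9, and back to C1. The formal charges are gone, N6 now has three single bonds, one of them to its methyl group, and C5 and C9 are both ring methylenes. C1 keeps the methylseleno group, C2 keeps the cyano group, and both are stereocentres, with C9 between them. C2-C9 and C5-C1 form in the same step, and the transition state of that step has endo shape.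

Energies are electronic, at B3LYP-D3(BJ)/def2-SVP; the barrier is counted from the complex of the two partners; each number in a solvent rests on single points at the gas-phase geometries and is set against the gas phase; 0.5 kcal/mol or less counts as about the same. For the closure of C2-C9 and C5-C1 the calculation gives a barrier of 4.3 kcal/mol in the gas phase. The conductor-like model raises the barrier by 1.0 kcal/mol in acetonitrile and raises it by 0.5 kcal/mol in toluene: the second counts as about the same as in the gas phase. SMD raises the barrier by 1.0 kcal/mol in acetonitrile and raises it by 0.6 kcal/mol in toluene. The conductor-like model and SMD lie within 0.5 kcal/mol of each other in the barrier, for each solvent. Charges are IAO charges. The labelled atoms are C1 and C9 of the vinyl group, C5 and C2 at the two ends of the three-atom unit, and N6 at its centre; at them C2-C9 forms, C5-C1 forms and C9-C1 drops to a single bond. At the transition state the labelled atoms bear 0.12 e less charge, signs aside, than at the reactant end of the path. Of every 100 steps computed alike whose labelled atoms bear over 0.10 e less charge, signs aside, at the transition state, acetonitrile in the conductor-like model lowers the barrier in 31, leaves it about the same in 36 and raises it in 33: this step is one of the 33 with the higher barrier; in SMD acetonitrile raises this step's barrier.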